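The exam question is this: what is the barrier of this step, given that one saddle point can carry several numbers?

Six atoms form the ring in which the bonds change, in the reaction `O=C[C:9]([CH:6]=[CH2:2])=[CH2:3].C/[N:8]=[CH:1]/C1OCCO1>>C[N:8]1[CH2:2][CH:6]=[C:9](C=O)[CH2:3][C@@H:1]1C1OCCO1`. Going round that ring, they are C3, C9, C6, C2, N8 and C1. C3 and C2 are the two methylene ends of `[CH2:2]=[CH:6][C:9](=[CH2:3])C=O`, which bears a formyl group on C9. C1 and N8 are the two ends of the carbon-nitrogen double bond of `C/[N:8]=[CH:1]/C1OCCO1`. N8 carries a methyl group, and C1 carries a five-membered ring holding two oxygens. Two new bonds join the molecules: C3-C1 forms and C2-N8 forms. C3-C9, C6-C2 and C1-N8 each drop to a single bond, and C9-C6 rises to a double bond. The product `CN1CC=C(C=O)C[C@@H]1C1OCCO1` holds a six-membered ring with one nitrogen in it. The transition state of this step is endo.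

As drawn, from left to right, this step is a hetero-Diels-Alder reaction of a diene with a heterodienophile.

Three questions are open. How high does the saddle point stand above the separated molecules? How far does that height move from one level to another on the same geometries? What does a continuum medium do to it?

Energies are given in electronic energy at ωB97M-V/def2-TZVP//B3LYP-D3(BJ)/def2-SVP in the gas phase and a barrier is counted from the separated molecules, unless something else is named.

The calculation finds a barrier of 21.9 kcal/mol at ωB97M-V/def2-TZVP//B3LYP-D3(BJ)/def2-SVP in the gas phase, in electronic energy, above the separated molecules.

Now the geometries stay as they are and only the method for the energy changes. The barrier in electronic energy above the separated molecules in the gas phase, always with the saddle point and the minima on both sides as optimised at B3LYP-D3(BJ)/def2-SVP, comes to 14.0 kcal/mol at B3LYP-D3(BJ)/def2-SVP, 14.3 kcal/mol at B3LYP-D3(BJ)/6-31G(d), 12.5 kcal/mol at PBE0-D3(BJ)/def2-SVP, 21.2 kcal/mol at ωB97X-D/6-311+G(d,p) and 21.9 kcal/mol at ωB97M-V/def2-TZVP.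

Each of these values can be set against the level that produced the geometries. With the functional kept, from B3LYP-D3(BJ)/def2-SVP to B3LYP-D3(BJ)/6-31G(d)//B3LYP-D3(BJ)/def2-SVP the barrier, counted from the separated molecules, moves by 0.3 kcal/mol: the two values count as about the same; both barriers are in electronic energy in the gas phase. With the functional exchanged on the same basis set, from B3LYP-D3(BJ)/def2-SVP to PBE0-D3(BJ)/def2-SVP//B3LYP-D3(BJ)/def2-SVP the barrier, counted from the separated molecules, falls by 1.5 kcal/mol; both barriers are in electronic energy in the gas phase. With functional and basis set both exchanged, from B3LYP-D3(BJ)/def2-SVP to ωB97X-D/6-311+G(d,p)//B3LYP-D3(BJ)/def2-SVP the barrier, counted from the separated molecules, rises by 7.2 kcal/mol; both barriers are in electronic energy in the gas phase.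

That leaves the medium. Two solvents come in, each with two continuum models. Beginning with the first solvent, at B3LYP-D3(BJ)/def2-SVP, in electronic energy, a conductor-like polarizable continuum model of acetonitrile in place of the gas phase raises the barrier, counted from the separated molecules, by 1.8 kcal/mol. For the other model of that solvent, at B3LYP-D3(BJ)/def2-SVP, in electronic energy, the SMD (solvation model based on density) continuum model of acetonitrile in place of the gas phase moves the barrier, counted from the separated molecules, by 0.9 kcal/mol: the two values count as about the same. Turning to the second solvent, at B3LYP-D3(BJ)/def2-SVP, in electronic energy, a conductor-like polarizable continuum model of toluene in place of the gas phase moves the barrier, counted from the separated molecules, by 1.0 kcal/mol: the two values count as about the same. With its other model, at B3LYP-D3(BJ)/def2-SVP, in electronic energy, the SMD (solvation model based on density) continuum model of toluene in place of the gas phase moves the barrier, counted from the separated molecules, by 0.4 kcal/mol: the two values count as about the same.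

Where does the step lead? The path shows a reaction energy of -35.6 kcal/mol at B3LYP-D3(BJ)/def2-SVP in the gas phase, in electronic energy, between the minima at the two ends of the path. The step has a reaction energy of -35.6 kcal/mol at ωB97M-V/def2-TZVP//B3LYP-D3(BJ)/def2-SVP in the gas phase, in electronic energy, between the minima at the two ends of the path.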